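Two bonds have to be made in `CC[C:6]#[N+:2][O-:9].C[C:5]1=[CH:7]C1>>CC[C:6]1=[N:2][O:9][C@@:5]2(C)C[C@@H:7]12`: C6-C7 and O9-C5. No bond breaks outright. C6-N2 drops to a double bond, and C7-C5 drops to a single bond.

Take the partners one at a time. On the left stands the nitrile oxide `CC[C:6]#[N+:2][O-:9]`: an ethyl group on C6, then the chain C6, N2, O9, with a formal plus on N2 and a formal minus on O9. The two ends of that chain, C6 and O9, are the atoms that take up new bonds. The other partner is the cyclopropene `C[C:5]1=[CH:7]C1`: a three-membered ring of C5, C7 and a methylene carbon, with the double bond between C5 and C7. C5 carries a methyl group and C7 carries a hydrogen.

Reading the labels across the arrow shows which end goes where: the oxygen O9 ends up on C5, the carbon with the methyl group, and C6 ends up on C7, the carbon with the hydrogen. The product `CC[C:6]1=[N:2][O:9][C@@:5]2(C)C[C@@H:7]12` holds a new five-membered ring of C6, N2, O9, C5 and C7. That ring shares C5 and C7 with the three-membered ring. N2 and O9 stay joined, drawn with a single bond between them on both sides, and the formal charges are gone from the drawing.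

At the transition state the reacting atoms form a ring of five atoms: C6, N2, O9, C5 and C7. A chemist planning this reaction asks how high that saddle point stands.

No structure was relaxed in a solvent: each number there rests on single points at the gas-phase geometries and is set against the gas phase; energies are electronic, at B3LYP-D3(BJ)/def2-SVP, the barrier counted from the complex of the two partners; 0.5 kcal/mol or less counts as about the same. The calculation gives a barrier of 12.3 kcal/mol in the gas phase. C5 and C7 are the ring carbons that take up the new bonds. With the conductor-like model, acetonitrile raises the barrier by 0.6 kcal/mol; toluene raises it by 0.3 kcal/mol: the second counts as about the same as in the gas phase. The methylene carbon stays bonded to C5 and C7 on both sides of the arrow. With SMD, acetonitrile raises the barrier by 0.7 kcal/mol; toluene raises it by 0.7 kcal/mol. The ethyl group stays on C6 and the methyl group stays on C5. The conductor-like model and SMD lie within 0.5 kcal/mol of each other in the barrier, for each solvent. Charges are IAO charges. The labelled atoms are C6, the carbon with the ethyl group, N2 and O9 of the nitrile oxide, and C5 and C7 of the cyclopropene; C6-C7 and O9-C5 form at them, C6-N2 drops to a double bond and C7-C5 drops to a single bond. The labelled atoms bear about as much charge, whatever its sign, at the transition state as at the reactant end of the path. In every 100 steps computed alike whose labelled atoms bear about as much charge, signs aside, at the transition state, acetonitrile in the conductor-like model lowers the barrier in 51, raises it in 16 and leaves it about the same in 33: this step belongs to the 16 with the higher barrier; in SMD acetonitrile raises this step's barrier.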